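What does this step look like at its transition state, and how high is its barrier: `CC(C)(C)O[C@@:11](Oc1ccccc1)([N@@H+:5]1Cc2ncccc2C[C@H]1CN(CCCCN)[C@H]1CCCc2cccnc21)[O-:2].c1ccc[nH:7][c:1]1=[O:3]>>n1cccc2C[C@H]([N:5]([C@:11](OC(C)(C)C)([OH:2])Oc3ccccc3)Cc12)CN(CCCCN)[C@H]1CCCc2cccnc21.[OH:3][c:1]1cccc[n:7]1`?

The forecaster reasoned that two opposite charges on neighbouring atoms across C11 would be very unfavourable in the gas phase. Let us read the drawing before going further with that thought. In the substrate, N5 bears H5 and the positive charge, and O2 on C11 bears the negative charge. In the pyridone, N7 bears H7, and O3 sits on C1. Two bonds form, O2-H7 and H5-O3, and two break, N5-H5 and N7-H7.

The change drawn is a proton relay via 2-pyridone which converts a zwitterionic tetrahedral adduct into the neutral one.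

Now back to the forecast. The forecaster argued that neutralising the charge pair should release a lot of energy, and it reasoned that this gain would outweigh the cost of shifting the pyridone to its hydroxypyridine form. A step so strongly downhill should have a low barrier. The forecaster assumed that the partners would lie in a tight cyclic arrangement, so that little reorganisation would be needed. It judged that the cycle would be roomy enough for nearly linear proton transfers, which should also keep the barrier low. To the forecaster, the alkoxide oxygen O2 was the hungriest site, so H7 should sit largely on O2 in the transition structure. H5 should stay mostly on N5, the forecaster concluded. It pictured O3 as a strong base once the pyridone had lost H7.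

Now let us turn to the calculation, one quantity at a time. Gas-phase electronic energy is meant, counted from the minimum at the start of the path; at the reactant end the molecules lie together as a single complex. OrbMol v2 (a neural network potential) supplied the structures and energies.

The energy balance of the step is a reaction energy that comes to 0.5 kcal/mol from one end of the path to the other, with the products still together as one complex. At this level, and from complex to complex, the guess of a strongly downhill step did not hold. As for the climb, the calculation gives a barrier that comes to 7.1 kcal/mol. The blind forecast of 3.0 kcal/mol for the barrier turned out 4.1 kcal/mol too low. The start is one located arrangement of the partners, in one conformer, which need not be the lowest.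

Next, the geometry, bond by bond. GFN2-xTB yielded the Wiberg bond orders. On the reactant side, the two bonds that break appear as N5-H5 measuring 1.04 Å at the reactant end and N7-H7 measuring 1.04 Å at the reactant end. In the product, the two bonds that form appear as O2-H7 measuring 0.99 Å at the end of the path and H5-O3 measuring 1.00 Å in the path's last minimum.

Between these two pictures lies the saddle point, which shows N5-H5 of length 1.11 Å at the transition state beside N7-H7 at 1.38 Å in the transition structure. The same two bonds come with a bond order of 0.69 for N5-H5 and a bond order of 0.33 for N7-H7. Two further bonds deserve a look here. The saddle point gives them a bond order of 1.12 for C11-O2 and a bond order of 1.38 for O3-C1.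

Now the oxygen that receives H7. The computed saddle point shows O2-H7 measuring 1.13 Å at the transition state, with a bond order of 0.53 for O2-H7. The forecast of 1.15 Å for O2-H7 came out 0.02 Å too long.

Finally, the oxygen of the pyridone. Its contact with the proton from N5 appears as H5-O3 measuring 1.47 Å at the transition state, with a bond order of 0.20 for H5-O3. The forecast of 1.45 Å for H5-O3 turned out 0.02 Å too short. The potential was fitted to ωB97M-V/def2-TZVPD. A fit to DFT on similar steps lowered the energy of the saddle point by three tenths of a kcal/mol. The electronic energies include no zero-point energy, while a hydrogen moves in this step.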